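What sits at the reacting atoms can be read off the reaction as drawn: `Clc1ccc([C:8]#[N+:5][S-:4])cc1.CO[C:2]#[CH:6]>>CO[c:2]1[c:8](-c2ccc(Cl)cc2)[n:5][s:4][cH:6]1`. As drawn, from left to right, this step is a 1,3-dipolar cycloaddition of a nitrile sulfide to an alkyne.

The nitrile sulfide `[S-:4][N+:5]#[C:8]c1ccc(Cl)cc1` offers a chain of three atoms, C8, N5 and S4. C8 carries a para-chlorophenyl group, a benzene ring with chlorine opposite the point of attachment, and none of the bonds of that group changes in this step. C8 is joined to N5 by a triple bond, and N5 carries a formal positive charge. S4 stands at the end of the chain, with a formal negative charge and no further substituent. The alkyne `[CH:6]#[C:2]OC` has a triple bond between C2 and C6. C2 bears a methoxy group through its oxygen, and C6 bears a single hydrogen, which makes this a terminal alkyne.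

Each end of the chain meets one alkyne carbon. The carbon end, C8, bonds to the methoxy-bearing C2, and the sulfur end, S4, bonds to the hydrogen-bearing C6. Two bonds form, C8-C2 and S4-C6, and no bond breaks. C8-N5 and C2-C6, each drawn triple in its reactant, remain as bonds of the new ring, and neither is drawn triple there.

The product `COc1csnc1-c1ccc(Cl)cc1` is an isothiazole, a five-membered ring of one sulfur, one nitrogen and three carbons. In this ring the para-chlorophenyl group and the methoxy group stand on neighbouring carbons, and the formal charges of the nitrile sulfide are gone.

The geometries come from B3LYP-D3(BJ)/def2-SVP; the barriers, electronic energies in the gas phase, count from the separated molecules. At M06-2X/def2-TZVP this step's barrier is 14.2 kcal/mol, at ωB97M-V/def2-TZVP 12.0 kcal/mol: a move by -2.2 kcal/mol. Over 298 steps of the class, computed alike, that change has a median of -1.8 kcal/mol; its middle eight tenths run from -2.5 kcal/mol to -1.2 kcal/mol: this step lies inside that span. A next step of this class computed alike: its barrier at M06-2X/def2-TZVP plus the class's median, give or take 0.7 kcal/mol, is what to expect at ωB97M-V/def2-TZVP: it held in eight of ten or more of these steps. Tried on this step: 12.4 kcal/mol expected, 12.0 kcal/mol found at ωB97M-V/def2-TZVP: off by 0.4 kcal/mol, inside the allowance.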